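`CCOC[C:3]#[CH:8].C[S:4][OH:1]`

The bonds to be made are C3-H1 and C8-S4, and the bond to be broken is O1-H1, in `CCOC[C:3]#[CH:8].C[S:4][OH:1]>>CCOC/[CH:3]=[CH:8]/[S@:4](C)=[O:1]`. As drawn, from left to right, this step is a syn addition of a sulfenic acid to an alkyne over five centres, giving the vinyl sulfoxide. The alkyne `[CH:8]#[C:3]COCC` is terminal: C8 carries one hydrogen, and C3, its internal carbon, carries a methylene group joined through oxygen to an ethyl group. The sulfenic acid `C[S:4][OH:1]` has a methyl group and O1 on S4, and O1 carries H1. In the product `CCOC/[CH:3]=[CH:8]/[S@:4](C)=[O:1]`, C3-C8 is drawn as a double bond, with the ethoxymethyl group and sulfur trans across it. C3 now bears the former H1 beside the ethoxymethyl group, C8 bears S4 beside its hydrogen, and S4 holds the methyl group, C8 and O1 as the sulfoxide oxygen, with S4-O1 now drawn as a double bond. Barriers from the separated molecules, in electronic energy, in the gas phase, on geometries optimised at B3LYP-D3(BJ)/def2-SVP. 8.4 kcal/mol at B3LYP-D3(BJ)/def2-SVP, 14.9 kcal/mol at ωB97M-V/def2-TZVP: this step's barrier moves by +6.5 kcal/mol between the two. In its class 338 steps are computed alike, median move +6.1 kcal/mol; eight of ten are found in the span from +5.4 kcal/mol to +6.8 kcal/mol: this step lies inside that span. The class's median added to the barrier at B3LYP-D3(BJ)/def2-SVP estimates the barrier at ωB97M-V/def2-TZVP for a next step computed alike, 0.7 kcal/mol being the allowance: eight of ten or more of the steps counted came within the allowance. This step's own barriers, 8.4 kcal/mol at B3LYP-D3(BJ)/def2-SVP and 14.9 kcal/mol at ωB97M-V/def2-TZVP, differ by 6.5 kcal/mol; once the median is added the distance is 0.4 kcal/mol (the sum: 14.5 kcal/mol): within the allowance. The 338 steps counted include this step.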